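I start with the drawing. The dipole partner is the same in both members: `[CH2-:7]/[N+:4](C)=[CH:1]/[C:9](C)=O`. C1 carries the acetyl group. C7 is a bare methylene end. N4 carries a methyl group and the formal positive charge, and C7 carries the formal negative charge.

Here is the methoxymethyl member as drawn: `C/[N+:4]([CH2-:7])=[CH:1]\[C:9](C)=O.COCC[C:6]#[CH:2]>>COCC[C:6]1=[CH:2][C@H:1]([C:9](C)=O)[N:4](C)[CH2:7]1`. The trifluoromethoxy member takes `[CH:2]#[C:6]COC(F)(F)F` as its alkyne. C2 is the terminal alkyne carbon in each. C6 carries the chain in each. Two bonds form: C1-C2 and C7-C6. The product holds a five-membered ring.

Now the one change. It sits in the chain on C6, an atom that gains a bond. In the methoxymethyl member, two methylenes lead from C6 to a methoxy oxygen. In the trifluoromethoxy member, one methylene leads from C6 to an oxygen bearing the trifluoromethyl group.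

The forecaster reasoned that the effect would be purely inductive. It expected the ylide to act through its filled orbital. The barrier should fall as the alkyne becomes poorer in electrons. The trifluoromethoxy group should pull density from the triple bond across one methylene, and the methoxy group should do next to nothing across two. The forecaster expected the trifluoromethoxy member to have the lower barrier. It reasoned that a saturated carbon would pass the effect on weakly, and it guessed a definite gap on those grounds.

Unless something else is named, an energy here is an electronic energy at ωB97M-V/def2-TZVP on geometries from B3LYP-D3(BJ)/def2-SVP in the gas phase and a barrier is counted from the separated molecules. The blind forecast that the trifluoromethoxy member would have the lower barrier holds: the barrier in electronic energy above the separated molecules at ωB97M-V/def2-TZVP//B3LYP-D3(BJ)/def2-SVP in the gas phase for the methoxymethyl member, 7.9 kcal/mol, is higher than that for the trifluoromethoxy member, 2.5 kcal/mol. On the size of the gap, the blind forecast of 1.5 kcal/mol for the gap by which the trifluoromethoxy member would lie below the other, both barriers taken in electronic energy above the separated molecules at ωB97M-V/def2-TZVP//B3LYP-D3(BJ)/def2-SVP in the gas phase, came out 3.9 kcal/mol too small. Going from one member to the other, the barrier in electronic energy above the separated molecules at ωB97M-V/def2-TZVP//B3LYP-D3(BJ)/def2-SVP in the gas phase of the trifluoromethoxy member lies 5.4 kcal/mol below that of the methoxymethyl member.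

I turn to the transition states. The bond orders are of Wiberg's kind, in the IAO basis, at B3LYP-D3(BJ)/def2-SVP. I take the new bond at the carbon with the changed chain, C7-C6, and set it beside C1-C2. For the methoxymethyl member, C7-C6 and C1-C2 are about equally far along at the transition state of the methoxymethyl member. For the trifluoromethoxy member, C7-C6 and C1-C2 are about equally far along at the transition state of the trifluoromethoxy member. Next I compare how far each bond has come. The two members are about the same in the mean share of their change in bond order that the two forming bonds have made, the share of its change in bond order that C1-C2 has made and the share of its change in bond order that C7-C6 has made, all at the transition state. I place both on the path: the transition state is early in both members.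

How evenly do the two bonds change? The synchronicity at the transition state of the trifluoromethoxy member, 0.99, is larger than that at the transition state of the methoxymethyl member, 0.90.

Where does the step end? The reaction energy in electronic energy between the separate, relaxed molecules of the two sides at ωB97M-V/def2-TZVP//B3LYP-D3(BJ)/def2-SVP in the gas phase for the methoxymethyl member, -73.7 kcal/mol, is higher than that for the trifluoromethoxy member, -78.6 kcal/mol.

I have one more pair of barriers to set down. The barrier in electronic energy above the separated molecules at B3LYP-D3(BJ)/def2-SVP in the gas phase for the trifluoromethoxy member, -0.3 kcal/mol, is lower than that for the methoxymethyl member, 4.6 kcal/mol.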